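Which bonds have to be made and broken in `CC(C)(C)[N+:7](=[CH2:4])[O-:1].FC(F)(F)[C:2]#[CH:6]>>CC(C)(C)[N:7]1[CH2:4][CH:6]=[C:2](C(F)(F)F)[O:1]1`, and what barrier does the calculation give for that step?

The step drawn here, read from left to right, is a 1,3-dipolar cycloaddition of a nitrone to an alkyne.

Two bonds have to be made, C4-C6 and O1-C2, and no atom leaves either molecule. Alongside the two new bonds, C4-N7 drops to a single bond, and C6-C2, a triple bond in the alkyne, becomes a double bond. Between N7 and O1 the drawing has a single line on both sides of the arrow.

Now look at what sits at each of those atoms. In the nitrone `[CH2:4]=[N+:7]([O-:1])C(C)(C)C`, C4 is a methylene end, carrying two hydrogens and double-bonded to N7. N7 bears a formal positive charge and carries a tert-butyl group, and O1, attached to N7, bears a formal negative charge. In the alkyne `[CH:6]#[C:2]C(F)(F)F`, the two triply bonded carbons differ: C6 is the terminal carbon and carries one hydrogen, while C2 carries the trifluoromethyl group. The drawing pairs the ends in one particular way: the methylene carbon C4 goes to the hydrogen-bearing C6, and the oxygen O1 goes to C2, the carbon with the trifluoromethyl group.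

The product `CC(C)(C)[N:7]1[CH2:4][CH:6]=[C:2](C(F)(F)F)[O:1]1` holds a new five-membered ring of O1, N7, C4, C6 and C2, and both formal charges are gone. N7 is now a neutral nitrogen with three single bonds, to its tert-butyl group, to C4 and to O1.

Electronic energies in the gas phase, barriers from the separated molecules; both levels on geometries from B3LYP-D3(BJ)/def2-SVP.

This step's barrier is 2.9 kcal/mol at B3LYP-D3(BJ)/def2-SVP and 8.1 kcal/mol at B3LYP-D3(BJ)/def2-TZVP: it moves by +5.2 kcal/mol.

Of its class 194 steps are computed alike: for them that move has a median of +4.6 kcal/mol, and eight of ten lie between +3.8 kcal/mol and +5.4 kcal/mol: this step lies inside that span.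

Add the class's median to a barrier at B3LYP-D3(BJ)/def2-SVP: in eight of ten or more of these steps the sum lay within 0.8 kcal/mol of the barrier at B3LYP-D3(BJ)/def2-TZVP; on a next step of the class allow for as much.

On this step itself 2.9 kcal/mol with the median added gives 7.5 kcal/mol, 0.6 kcal/mol from the 8.1 kcal/mol at B3LYP-D3(BJ)/def2-TZVP: within that allowance.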